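Note to self, reading the drawing: in `[H]/[N:8]=[CH:4]/[C:6](O)=[C:3]=[O:7]>>O[C:6]([CH:3]=[O:7])=[C:4]=[NH:8]` the middle carbon C6 bears a hydroxyl group and stands between C4 and C3, the two carbons between which a hydrogen passes. The steps of one class all share one pattern of changing bonds between the same elements; in this step a carbon-hydrogen bond forms, a carbon-hydrogen bond breaks, a carbon-carbon single bond becomes a double bond and a carbon-carbon double bond becomes a single bond; the members are steps that start from one molecule, taken from a public data set and computed anew. Membership goes by the changing bonds and by which of them share an atom, not by what else the molecule bears; the largest member has 8 non-hydrogen atoms. The reactant is an open chain of three carbons with a heteroatom at each end. C4 is an imine carbon: it holds H4, a double bond to N8 and a single bond to C6, and N8 carries its own hydrogen. C3 is the central carbon of a ketene unit, double-bonded to C6 on one side and to O7 on the other, and it has no hydrogen. The change itself: H4 passes from C4 to C3 across C6, with C4-H4 breaking and C3-H4 forming in the same step. At the saddle point H4, C3, C6 and C4 make up a four-membered ring, with N8 and O7 outside it. C6-C4 rises to a double bond and C6-C3 drops to a single bond. New in the product are an aldehyde group at C3, which now bears the former H4, and a ketenimine unit in which C4 has double bonds to C6 and N8 and no hydrogen. Geometries from B3LYP-D3(BJ)/def2-SVP; on them electronic energies in the gas phase, barriers from the minimum at the reactant end of the path. This step's barrier reads 47.0 kcal/mol at M06-2X/def2-TZVP and 46.3 kcal/mol at ωB97M-V/def2-TZVP, a move by -0.7 kcal/mol. Over 194 steps of the class, computed alike, that change has a median of -1.3 kcal/mol; its middle eight tenths run from -1.9 kcal/mol to -0.7 kcal/mol: this step lies at the upper edge of that span. What to allow for on a next step of this class computed alike: 0.6 kcal/mol around the barrier at M06-2X/def2-TZVP with the class's median added, as in eight of ten or more of these steps. This step itself: 47.0 kcal/mol at M06-2X/def2-TZVP against 46.3 kcal/mol at ωB97M-V/def2-TZVP, 0.7 kcal/mol apart; with the median added 45.7 kcal/mol, 0.6 kcal/mol apart: within the allowance. This step is one of the 194 steps counted.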